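`C[c:9]1[n:11][cH:2][cH:4][n:7][n:3]1.CN(C)[CH:10]=[CH2:5]`

How far along its path does the saddle point of this step lie, and where does that place it among the steps of its class?

A methyl group sits on C9 of the azine `C[c:9]1[n:11][cH:2][cH:4][n:7][n:3]1`, and C9 stands between the two ring nitrogens N3 and N11. C4 of the same ring carries a hydrogen and has N7 and C2 as neighbours, and C2 carries a hydrogen as well. The alkene `CN(C)[CH:10]=[CH2:5]` carries a dimethylamino group and a hydrogen on C10, while C5 is its methylene end. The step as drawn is `C[c:9]1[n:11][cH:2][cH:4][n:7][n:3]1.CN(C)[CH:10]=[CH2:5]>>CN(C)[C@@H:10]1[C@H:4]2[CH:2]=[N:11][C@:9](C)([N:3]=[N:7]2)[CH2:5]1`. As drawn, from left to right, this step is a Diels-Alder reaction of an azine with an alkene.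

The azine is a six-membered ring of three nitrogens and three carbons. C9 and C4 have two ring atoms between them on each way round: N11 and C2 on one way, N3 and N7 on the other. The alkene adds to these two atoms, one of its carbons to each. C9-C5 forms, joining the methylene end to the ring carbon with the methyl group. C4-C10 forms, joining the carbon with the dimethylamino group to the ring carbon with the hydrogen. These are the two new bonds of the step, and no bond breaks. C5-C10 drops to a single bond. In the ring, C9-N3, N7-C4, C9-N11 and C2-C4 each drop to a single bond, N3-N7 rises to a double bond, and N11-C2 rises to a double bond. In the product, C9 and C4 are bridgeheads with three two-atom bridges between them: N3 and N7 with a double bond, N11 and C2 with a double bond, C5 and C10 with a single bond. C9 bears the methyl group, N3, N11 and C5. C4 bears its hydrogen, N7, C2 and C10. C10 bears its hydrogen, the dimethylamino group, C4 and C5, and C5 bears two hydrogens, C9 and C10. The methyl group thus stands on a bridgehead, and the dimethylamino group on a bridge carbon next to the other bridgehead.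

How far a bond has come means the share that it has made of its change in Wiberg bond order between the path's two ends; energies are electronic, at B3LYP-D3(BJ)/def2-SVP, in the gas phase, counted from the complex of the two partners. 20.4 kcal/mol is the barrier, +0.7 kcal/mol the reaction energy. The saddle point in numbers: C9-C5 1.88 Å (bond order 0.57) and C4-C10 2.61 Å (bond order 0.16). The 210 steps of its class, computed alike, have a median of 42% for how far the two forming bonds have come at the saddle point, and eight of ten lie between 39% and 44%; here it is 39% on the mean: this step lies at the lower edge of that span, within a point of its end. Halved at the median of their reaction energies, -7.0 kcal/mol, these steps show a median of 41% at the saddle points of the more downhill half and of 43% in the other half: in this class the bonds have come less far at the saddle points of the more downhill steps; this step is of the less downhill half. From class to class: of the 87 classes computed alike, the third whose median reaction energies are the most downhill (-107.9 kcal/mol to -31.5 kcal/mol) has its classes' saddle points at a median of 27%, the middle third 39%, the third at the uphill end (-9.5 kcal/mol to +39.7 kcal/mol) 51%; this step's class, at -7.0 kcal/mol, is of the last third; for related steps textbooks know this direction, the more downhill the earlier the saddle point, as the Hammond postulate. Within 3 points of the median of this step's class: there lie eight of ten or more of its steps, and so much a next step of the class has to allow for; less far the more downhill that next step is. For steps of this kind the more reliable ωB97M-V/def2-TZVP puts the reaction energy about 6 kcal/mol lower than B3LYP-D3(BJ)/def2-SVP does, which would make it about -5 kcal/mol for this step. In electronic energy the step is therefore downhill, not uphill. At ωB97M-V/def2-TZVP the median reaction energy for this step's class would be about -13 kcal/mol in place of -7.0 kcal/mol.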